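The reaction drawn as `C[Si](C)(C)C[C@@H:3]1[CH2:6][C:7](C(F)(F)F)=[N:4]1>>C[Si](C)(C)C/[CH:3]=[N:4]\[C:7](C(F)(F)F)=[CH2:6]` has a trifluoromethyl group on C7 and a trimethylsilylmethyl group on C3. C3 also bears one hydrogen and is a stereocentre as drawn. C6 is a methylene carbon with two hydrogens and no other group, and N4 bears neither a hydrogen nor a substituent. The silicon atom carries three methyl groups and is joined to C3 through a methylene link. The reactant is a neutral four-membered ring of three carbons and one nitrogen, and the one double bond of this ring is a carbon-nitrogen bond. Within the ring, C7 is doubly bonded to N4 and singly bonded to C6, while C3 is singly bonded to both N4 and C6. The ring opens when C6-C3 breaks. N4-C3 rises to a double bond, C7-N4 drops to a single bond, and C6-C7 rises to a double bond. The product is an open chain in which the single bond between N4 and C7 stands between two double bonds, and C6 is now a terminal methylene carbon. Of this reaction's class 40 reactions are computed by us and summarised on a card (the numbers of one class's reactions, counted together); each is, as drawn, a four-electron ring opening of a 1-azetine; without exception they start from a 1-azetine with a trifluoromethyl group at position 2 and a group at position 4; where a reaction has more than one path, the card counts the one that forms the new carbon-nitrogen double bond in the (Z) form. At ωB97M-V/def2-TZVP//B3LYP-D3(BJ)/def2-SVP in the gas phase, all energies are electronic; a barrier counts from the minimum at the reactant end of the path. On the card the middle eight tenths of the barriers run from 36.0 kcal/mol to 41.2 kcal/mol, around a median of 39.2 kcal/mol. Estimating each member by the median of all the others gives a mean absolute error of 1.6 kcal/mol, and 72% of the members come out within two kcal/mol. This reaction's own estimate, made without it, is 39.2 kcal/mol. 40.5 kcal/mol is the barrier from this reaction's own calculation. Held against the range that eight in ten of the card's barriers fill, this barrier lies inside it. By 1.3 kcal/mol the estimate is too low: a miss about as large as the card's mean error, 1.6 kcal/mol. At the saddle point, C6-C3 measures 2.13 Å to 2.16 Å in eight of ten of the card's reactions, 2.15 Å by the card's estimate and 2.16 Å in the calculation.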